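A: Take `CC1(C)C[CH2:9][C:2]1=O.C[CH:10]=O>>CC(C)(C[CH2:9][C:10](C)=O)[CH:2]=O`, the first reaction. C2 is the carbonyl carbon of a ketone in a four-membered ring, and C9 is the ring methylene bonded to it. On its other side C2 is bonded to the ring carbon that bears two methyl groups. C10 is the carbonyl carbon of acetaldehyde, with a methyl group on it, and H10 is the aldehyde hydrogen on C10. Beside it stands `[H]/N=[CH:8]/[C:7](=O)O.N[CH:3]=[O:4]>>[H]/N=[CH:8]/[O:4][CH:3](N)[C:7](=O)O`, the second reaction. C8 is an imine carbon: it has a hydrogen of its own and a double bond to a nitrogen that carries one hydrogen. C7 is the carbon of the carboxylic acid group, bonded to C8. C3 is the carbonyl carbon of formamide, with an amino group and a hydrogen on it, and O4 is its carbonyl oxygen.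

B: Stay on C9 in the ketone ring. Which bonds change around it?

A: C9-C2 breaks, and the ring opens there. C9-C10 forms, and that ties the old ring atoms to the acetaldehyde carbon. C10-H10 breaks. C2-H10 forms. H10 has then passed from the acetaldehyde carbon to the carbon that was the ring's carbonyl carbon.

B: Now read C2 and C10 in the product.

A: C2 keeps its oxygen and its bond to the carbon with the two methyl groups. With H10 on it, C2 is now an aldehyde carbon. C10 keeps its oxygen and its methyl group, and with C9 in the place of H10 it is a ketone carbon. The two carbonyl carbons have traded roles: the ketone carbon ends as an aldehyde carbon, and the aldehyde carbon ends as a ketone carbon. The ring is gone. What stands at the end is an open chain, running from the aldehyde group through the carbon with the two methyl groups, a methylene and C9 to the methyl ketone group.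

B: The carboxylic acid group on C7 needs the same reading.

A: C7-C8 breaks, which takes the carboxylic acid group off the imine carbon. C7-C3 forms, and the group is then bonded to the formamide carbon. C8-O4 forms. C3-O4 drops to a single bond, and the carbonyl group of formamide is gone.

B: O4 now has two carbon neighbours, C3 and C8.

A: Yes, O4 is the link between the two old molecules' carbons. C3 has become a saturated carbon with four different neighbours: the amino group, its hydrogen, the carboxylic acid group and O4. C8 keeps its hydrogen and its double bond to nitrogen, and it bears O4 in the place of C7. The imine unit and the carboxylic acid group are both still there at the end, now on opposite sides of the oxygen link. Every bond that changes in this drawing joins two heavy atoms.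

B: Lay the carbonyl groups of the two drawings side by side.

A: In the first reaction the product still has two carbonyl groups, on a chain opened from a ring. In the second reaction no ring is drawn on either side, and the product has the acid's carbonyl group alone. Two bonds form in each reaction, and in each the reacting atoms form a ring of four atoms at the transition state. With the drawings side by side, one or more of the bonds that form or break in the first reaction end at a hydrogen atom, in the second reaction none does; both start from two molecules and end as one; the two are paired because their electronic barriers lie within 5.0 kcal/mol, their heavy atoms within three, they share no molecule and are not of one class.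

B: Keep the C10-H10 bond in view, and the C2-H10 bond that forms in its place.

A: Each barrier is counted from the separated molecules; all stand at ωB97M-V/def2-TZVP on geometries from B3LYP-D3(BJ)/def2-SVP in the gas phase. Zero-point and thermal terms come from a frequency calculation at B3LYP-D3(BJ)/def2-SVP, at 298.15 K. The barrier of the first reaction, kind by kind, in kcal/mol: 67.8 (electronic energy), 67.8 (with zero-point energy), 66.9 (enthalpy), 81.2 (free energy, harmonic, 1 atm), 79.1 (free energy, low modes after Grimme, 1 M). The second reaction's barrier in kcal/mol: electronic energy 70.8; with zero-point energy 70.7; enthalpy 70.3; free energy (harmonic, 1 atm) 82.0; free energy (low modes after Grimme, 1 M) 80.7. At 298.15 K a move of the standard state from 1 atm to 1 M takes 1.9 kcal/mol (RT ln 24.46) off both free-energy barriers: two molecules become one saddle point in each reaction. What is left of the last step once the standard state is set aside, -0.2 in the first reaction and +0.6 kcal/mol in the second, is the low modes' treatment after Grimme. In electronic energy the second reaction's barrier is the higher by 3.0 kcal/mol, in free energy (low modes after Grimme, 1 M) by 1.6 kcal/mol: the gap has shrunk by 1.4 kcal/mol. Zero-point energy changes the first reaction's barrier less the second's by +0.1, the step to enthalpy by -0.5, the step to free energy by +2.6 and the last step by -0.8 kcal/mol; a plus raises the first reaction's barrier against the second's. Of the four steps the step to free energy moves the gap most; among pairs of this kind (a hydrogen at the changing bonds in one reaction alone; both from two molecules to one) chosen as this one is, computed alike, in which one step leads at all, it is that step in 42 of every 100; the step to free energy and the last step pull against each other. From enthalpy to free energy (harmonic, 1 atm) the first reaction's barrier shifts by +14.3 and the second reaction's by +11.7 kcal/mol; 2.6 kcal/mol lies between the two steps, and the higher one is the first reaction's. Of the first reaction's step of +14.3 kcal/mol from enthalpy to free energy (harmonic, 1 atm), translation gives +10.8, rotation +5.8, the vibrations -2.3 kcal/mol. The second reaction's step from enthalpy to free energy (harmonic, 1 atm), +11.7 kcal/mol, by its parts: +10.7 from translation, +5.3 from rotation, -4.3 kcal/mol from vibrations. The gap between the two steps comes from the vibrations, 2.0 kcal/mol, and, the same way, from the motion of whole molecules (translation and rotation), 0.6 kcal/mol; in 17 of 100 pairs of this kind in which this step leads the larger of the two differences comes from the vibrations. This pair's two zero-point steps are about the same; in 67 of 100 pairs of this kind the zero-point step is the lower where a hydrogen is among the atoms whose bonds form or break; this share is counted over all pairs of the kind, and asks only which zero-point step is the lower.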